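We start with the bonds, and the drawing on the board holds them all: `CC(=O)O[C@H:2]1[CH2:4][C:3](c2ccccc2)=[N:7]1>>CC(=O)O/[CH:2]=[N:7]/[C:3](c1ccccc1)=[CH2:4]`. C4-C2 breaks. C4-C3 rises to a double bond, N7-C2 rises to a double bond, and C3-N7 drops to a single bond. The reactant holds a four-membered ring. The acetoxy group is bonded to C2 and the phenyl group to C3. The product is an open chain that runs C4, C3, N7, C2. The step drawn here, read from left to right, is a four-electron ring opening of a 1-azetine.

So what do we have to settle? How high is the saddle point that links the two ends? When we say "the barrier", which kind of energy do we mean, and how far does the number move from one kind to the next? From which minimum do we count? And where does the step end, in energy?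

We need a convention before we write anything down. What follows is electronic energy at ωB97M-V/def2-TZVP on geometries from B3LYP-D3(BJ)/def2-SVP in the gas phase wherever nothing else is named, with each barrier counted from the reactant at its lowest located minimum. We begin with the plain energy of the saddle point, and the calculation gives a barrier in electronic energy above the reactant at its lowest located minimum at ωB97M-V/def2-TZVP//B3LYP-D3(BJ)/def2-SVP in the gas phase that comes to 30.5 kcal/mol.

Now we let the molecule vibrate. Zero-point energy is the vibrational energy that a molecule retains even in its lowest vibrational state. With that term in place, we write a barrier in electronic energy with zero-point energy above the reactant at its lowest located minimum at ωB97M-V/def2-TZVP//B3LYP-D3(BJ)/def2-SVP in the gas phase that comes to 28.7 kcal/mol. Going from electronic energy to electronic energy with zero-point energy at B3LYP-D3(BJ)/def2-SVP in the gas phase lowers the barrier, counted from the reactant at its lowest located minimum, by 1.8 kcal/mol.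

The next line on the board is a barrier in enthalpy above the reactant at its lowest located minimum at ωB97M-V/def2-TZVP//B3LYP-D3(BJ)/def2-SVP in the gas phase that comes to 28.6 kcal/mol. Going from electronic energy to enthalpy at B3LYP-D3(BJ)/def2-SVP in the gas phase lowers the barrier, counted from the reactant at its lowest located minimum, by 1.8 kcal/mol.

Then comes the free energy, and we write a barrier in free energy (harmonic, 1 atm) above the reactant at its lowest located minimum at ωB97M-V/def2-TZVP//B3LYP-D3(BJ)/def2-SVP in the gas phase that comes to 29.1 kcal/mol. Going from electronic energy to free energy (harmonic, 1 atm) at B3LYP-D3(BJ)/def2-SVP in the gas phase lowers the barrier, counted from the reactant at its lowest located minimum, by 1.3 kcal/mol.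

The low modes get their own treatment next, which gives a barrier in free energy (low modes after Grimme, 1 atm) above the reactant at its lowest located minimum at ωB97M-V/def2-TZVP//B3LYP-D3(BJ)/def2-SVP in the gas phase that comes to 28.9 kcal/mol. Going from electronic energy to free energy (low modes after Grimme, 1 atm) at B3LYP-D3(BJ)/def2-SVP in the gas phase lowers the barrier, counted from the reactant at its lowest located minimum, by 1.6 kcal/mol.

The standard state is the last thing to change. The harmonic line becomes a barrier in free energy (harmonic, 1 M) above the reactant at its lowest located minimum at ωB97M-V/def2-TZVP//B3LYP-D3(BJ)/def2-SVP in the gas phase that comes to 29.1 kcal/mol. The line with the treated low modes becomes a barrier in free energy (low modes after Grimme, 1 M) above the reactant at its lowest located minimum at ωB97M-V/def2-TZVP//B3LYP-D3(BJ)/def2-SVP in the gas phase that comes to 28.9 kcal/mol.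

Now the zero of the count. Our reactant is one molecule, with no partner to separate from. Every barrier so far starts from the reactant at its lowest located minimum. The path itself ends in a minimum on the reactant side, and that is a starting point of its own. From that point we write a barrier in electronic energy above the minimum at the reactant end of the path at ωB97M-V/def2-TZVP//B3LYP-D3(BJ)/def2-SVP in the gas phase that comes to 30.5 kcal/mol.

Where does the step lead? The step has a reaction energy of -2.1 kcal/mol in electronic energy between the minima at the two ends of the path at ωB97M-V/def2-TZVP//B3LYP-D3(BJ)/def2-SVP in the gas phase. We also note a reaction energy of -6.7 kcal/mol in electronic energy between the minima at the two ends of the path at B3LYP-D3(BJ)/def2-SVP in the gas phase.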